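Start at the reactant end of the path, with every bond as drawn: `N[CH:8]=[O:3].C=[CH:7][NH:9][NH2:4]>>C=[CH:7][CH:8](N)[OH:3].[H]/[N:4]=[N:9]\[H]`. On the left stands formamide, `N[CH:8]=[O:3]`, its carbon C8 double-bonded to O3 and carrying the amino group. Its partner is `C=[CH:7][NH:9][NH2:4]`, a hydrazine with a vinyl group on one nitrogen. In that molecule C7, the inner alkene carbon, is bonded to N9, N9 is bonded to N4, and N4 carries the hydrogen H4.

Now read the right-hand side as a chemist reads any scheme, by asking where each piece went. In `C=[CH:7][CH:8](N)[OH:3]` the vinyl group is on carbon, with C7 bonded to C8, and H4 is the hydroxyl hydrogen on O3. What remains of the hydrazine leaves as `[H]/[N:4]=[N:9]\[H]`, with N4 and N9 joined by a double bond and one hydrogen on each.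

Two bonds form, C7-C8 and H4-O3. Two break, N9-C7 and N4-H4. N9-N4 rises to a double bond, and C8-O3 drops to a single bond. Follow the atoms round and they close a loop: C7, C8, O3, H4, N4, N9 and back to C7. In the calculation the reacting atoms at the transition state form a ring of six atoms.

I have three questions about this step. Where along the path does the transition state lie? How high is it? And do the bonds change together, or one after the other?

Energies and bond orders need their terms stated. What follows is electronic energy at B3LYP-D3(BJ)/def2-SVP in the gas phase wherever nothing else is named, with each barrier counted from the complex of the two partners. Also, bond orders are Wiberg bond orders in the IAO basis.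

The bonds to watch are C7-C8 and H4-O3 on the forming side, and N9-C7 and N4-H4 on the breaking side. 23% into the stretch of the path in which the bonds change, the electronic energy at B3LYP-D3(BJ)/def2-SVP in the gas phase stands at 62.7 kcal/mol above the complex of the two partners; C7-C8 is 2.13 Å long (bond order 0.17), H4-O3 is 1.66 Å long (0.09), N9-C7 is 1.78 Å long (0.82), N4-H4 is 1.03 Å long (0.81).

Now go to the top of the climb and ask where it lies. The transition state comes at 54% of the stretch of the path in which the bonds change, and judged by how far the bond changes have come, the transition state is central. How high does the molecule have to go? The calculation arrives at a barrier in electronic energy above the complex of the two partners at B3LYP-D3(BJ)/def2-SVP in the gas phase that comes to 86.5 kcal/mol. Right beside it stands a barrier in electronic energy above the complex of the two partners at ωB97M-V/def2-TZVP//B3LYP-D3(BJ)/def2-SVP in the gas phase that comes to 93.3 kcal/mol.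

That leaves the sequence, taken one atom at a time. For the two bonds at C7, C7-C8 is half changed at 48% of the stretch of the path in which the bonds change, and N9-C7 is half changed at 47% of that stretch. For the two bonds at H4, N4-H4 is half changed at 58% of that stretch, and H4-O3 is half changed at 58% of that stretch. Within each pair, C7-C8 and N9-C7 are about equally far along at the transition state, and N4-H4 and H4-O3 are about equally far along at the transition state. Across the pairs, C7-C8 is further along than N4-H4 at the transition state, and N9-C7 is further along than H4-O3 at the transition state. As for the profile, the path runs in one stage.

Beyond the top, look once more at the links between C7 and C8 and between H4 and O3, and at what remains between N9 and C7 and between N4 and H4. 99% into the stretch of the path in which the bonds change, the electronic energy at B3LYP-D3(BJ)/def2-SVP in the gas phase stands at 55.1 kcal/mol above the complex of the two partners; C7-C8 is 1.56 Å long (bond order 0.95), H4-O3 is 0.98 Å long (0.76), N9-C7 is 2.37 Å long (0.08), N4-H4 is 1.70 Å long (0.12). The point at 99% of that stretch is not the path's end: its energy stands 12.8 kcal/mol above the minimum at the product end of the path. Last comes a reaction energy in electronic energy between the minima at the two ends of the path at B3LYP-D3(BJ)/def2-SVP in the gas phase that comes to 42.3 kcal/mol.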